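In `C[B:8](C)[CH2:2][C:5](C(F)F)=[O:9]>>C[B:8](C)[O:9][C:5](C(F)F)=[CH2:2]`, B8-O9 has to form and B8-C2 has to break. As drawn, from left to right, this step is a 1,3-shift of boron from carbon to oxygen in an alpha-boryl ketone. Each side is one neutral, open-chain molecule of the same composition, so no partner enters and nothing leaves. The reactant is a ketone. Its carbonyl carbon C5 is double-bonded to O9 and carries the difluoromethyl group on one side and the methylene carbon C2 on the other. C2 bears two hydrogens and is joined by a single bond to the boron atom B8. B8 also bears two methyl groups, which gives it three neighbours. O9 is bonded to C5 alone. The chain of reacting atoms runs B8, C2, C5, O9, and its two ends are the atoms that become bonded. The two methyl groups on boron and the difluoromethyl group on C5 stay attached, and none of their bonds changes. Both fluorines remain on their carbon. The hydrogens on C2 stay there as well, and no bond to hydrogen changes in the step. Within the chain, C2-C5 rises to a double bond and C5-O9 drops to a single bond. In the product, B8 bears O9 and the two methyl groups, O9 bridges B8 and C5, and C2 is a methylene end. On geometries from B3LYP-D3(BJ)/def2-SVP throughout: electronic energies in the gas phase, with barriers from the reactant at its lowest located minimum. From M06-2X/def2-TZVP to ωB97M-V/def2-TZVP this step's barrier goes from 14.6 kcal/mol to 14.5 kcal/mol: by -0.1 kcal/mol. Its class, 64 steps computed alike, has a median of +0.5 kcal/mol for that change, with eight of ten from +0.1 kcal/mol to +1.0 kcal/mol: this step lies under the lower end of that span. Between M06-2X/def2-TZVP and ωB97M-V/def2-TZVP the class's median move is small, +0.5 kcal/mol: on a next step of this class computed alike it is the allowance that counts: 0.5 kcal/mol around the barrier at M06-2X/def2-TZVP with the median added, as in eight of ten or more of these steps. This step's own sum, 15.1 kcal/mol, misses its barrier at ωB97M-V/def2-TZVP by 0.6 kcal/mol: more than the allowance; without the median added the miss is 0.1 kcal/mol; this step is itself among the 64 steps counted.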